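`CC(=O)[N-:5]/[N+:2](C)=[N:9]/C(F)F.Cl[C:1]#[CH:4]>>CC(=O)[N:5]1[N:2](C)[N:9](C(F)F)[CH:4]=[C:1]1Cl`

`CC(=O)[N-:5]/[N+:2](C)=[N:9]/C(F)F.FC(F)[C:1]#[CH:4]>>CC(=O)[N:5]1[N:2](C)[N:9](C(F)F)[CH:4]=[C:1]1C(F)F`

Read from left to right, both reactions drawn here are of one class: each is a 1,3-dipolar cycloaddition of an azimine to an alkyne.

The azimine stays the same in both reactions: the chloro member and the difluoromethyl member share it atom for atom. Its three nitrogens form a chain. N5, at one end, carries an acetyl group and the formal negative charge; N2, in the middle, carries a methyl group and the formal positive charge; N9, at the other end, carries a difluoromethyl group and is drawn with a double bond to N2. The partner in each case is a terminal alkyne with the triple bond C4-C1, and C4 bears a hydrogen atom. The bond changes are common to the two reactions. Two bonds form, N9-C4 and N5-C1. No bond breaks as drawn: N9-N2 drops to a single bond, and C4-C1 drops to a double bond.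

The one group that is changed sits on C1: a chlorine atom in the chloro member, a difluoromethyl group in the difluoromethyl member. C1 is a reacting atom, one that gains the new bond to N5, and the changed group is attached directly to it. The difluoromethyl group on C1 is a second one, distinct from the group on N9, which stays in place in both members. Each product is a five-membered ring of N5, N2, N9, C4 and C1, with the double bond C4-C1 in the ring; the acetyl, methyl and difluoromethyl groups remain on their nitrogens, the hydrogen atom on C4, and the changed group on C1.

For either member a barrier is the height above the separated molecules; the level B3LYP-D3(BJ)/def2-SVP and the gas phase hold for every barrier here; both kinds of energy are asked on one set of geometries, optimised at B3LYP-D3(BJ)/def2-SVP, with the harmonic frequencies from there; which barrier is the lower is said only for gaps over 1.0 kcal/mol; the free energies are for 298.15 K, each molecule taken as an ideal gas at 1 atm; the free energy, unlike the electronic energy, counts that two separate molecules give up free motion to reach one saddle point.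

In electronic energy the barrier is 8.7 kcal/mol for the chloro member and 3.9 kcal/mol for the difluoromethyl member; the gap is 4.8 kcal/mol, and the lower barrier is the difluoromethyl member's.

In free energy one finds a barrier of 21.1 kcal/mol for the chloro member and of 18.1 kcal/mol for the difluoromethyl member: the difluoromethyl member has the lower one, by 3.0 kcal/mol.

With the change of the kind of energy the chloro member's barrier moves by +12.4 kcal/mol and the difluoromethyl member's by +14.2 kcal/mol; the gap between the two, counted as the difluoromethyl member's barrier less the chloro member's, changes from -4.8 kcal/mol to -3.0 kcal/mol, by 1.8 kcal/mol.

Across 532 counted pairs of 359 reactions in this class, a single barrier moves by a median of 13.1 kcal/mol, the gap of a pair by a median of 0.5 kcal/mol, signs left aside; eight of ten gaps keep within 1.0 kcal/mol; counted over the 355 pairs whose gap is called in electronic energy: the same order in free energy in 315, the other order in 1, too close to call in 39; this pair is one of those counted.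

When a further pair of the class is taken up, carry the gap over from electronic energy to free energy unchanged and allow 1.0 kcal/mol, which covers eight cases of ten; the barriers themselves move at least twice as far: 13.1 kcal/mol in the median against 0.5 kcal/mol; these numbers leave aside how near the harmonic treatment comes to the truth.

The gap of this pair moves by 1.8 kcal/mol, which lies beyond the 1.0 kcal/mol of eight in ten; the order of the two holds, with the difluoromethyl member the lower in electronic energy as in free energy.

How often such an estimate holds was counted on some computed cases of the class; for further cases it may hold less often.

B3LYP-D3(BJ)/def2-SVP puts the electronic barriers too low: on the same geometries ωB97M-V/def2-TZVP gives 16.0 kcal/mol for the chloro member and 10.1 kcal/mol for the difluoromethyl member.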